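The forecaster saw the two drawn structures, the list of bonds that change, and the level and medium of the calculation to come. It saw no energy, no distance and no bond order. The step is `C=[CH:9]/[O+:8]=[C:1](/C)[NH:6][O-:3]>>C=[CH:9][O:3][NH:6][C:1](C)=[O:8]`.

As drawn, the reactant `C=[CH:9]/[O+:8]=[C:1](/C)[NH:6][O-:3]` carries a formal positive charge on O8 and a formal negative charge on O3. O8 is bonded to the vinyl carbon C9 and double bonded to C1. C1 also bears a methyl group and N6, and N6 bears O3. In the product `C=[CH:9][O:3][NH:6][C:1](C)=[O:8]` both formal charges are gone, C9 is attached to O3, and O8 is a carbonyl oxygen on C1. C9-O3 forms and C9-O8 breaks. The atoms C9, O8, C1, N6 and O3 make up a ring of five atoms at the transition state, so the vinyl carbon passes from one oxygen to the other within the same molecule.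

The forecaster reasoned that the negatively charged O3 attacks C9 as a strong nucleophile, and it reasoned that the positively charged O8 leaves readily. It expected the cancelling of the two charges to release a great deal of energy. The forecaster argued that substitution at a vinylic carbon should be harder than at a saturated one, and that the ring should force a bent approach. These two points were expected to keep the barrier from vanishing. From the expected release of energy the forecaster inferred an early transition state. C9-O8 should then be stretched only slightly, and C9-O3 should still be long.

The geometry comes before the energies. At the saddle point the calculation gives 1.78 Å for C9-O3 and 1.70 Å for C9-O8 at the transition state. For reference, the calculation places C9-O8 at 1.38 Å at the reactant end of the path and C9-O3 at 1.37 Å at the product end of the path. On the course of the path, the path runs in one stage, and along the path C9-O3 and C9-O8 change together.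

For the electronic picture, charges are IAO charges and bond orders are Wiberg bond orders in the IAO basis, at B3LYP-D3(BJ)/def2-SVP. The calculation gives C9-O3 with a bond order of 0.52 at the transition state and C9-O8 with a bond order of 0.58. By this count the two forming and breaking bonds have made 46% of their change in bond order on average. The nucleophilic oxygen carries a charge of -0.50 e on O3 at the reactant end of the path and a charge of -0.40 e on O3 at the transition state.

For the energies, the level is ωB97M-V/def2-TZVP//B3LYP-D3(BJ)/def2-SVP in the gas phase and the energies are given in electronic energy, unless something else is named; a barrier is counted from the minimum at the reactant end of the path. The calculation gives a 23.9 kcal/mol barrier in electronic energy above the minimum at the reactant end of the path at ωB97M-V/def2-TZVP//B3LYP-D3(BJ)/def2-SVP in the gas phase. For the whole step it gives a reaction energy of -26.8 kcal/mol in electronic energy between the minima at the two ends of the path at ωB97M-V/def2-TZVP//B3LYP-D3(BJ)/def2-SVP in the gas phase.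

The verdicts come item by item. On the height of the saddle point, the blind forecast of 14.0 kcal/mol for the barrier in electronic energy above the minimum at the reactant end of the path at ωB97M-V/def2-TZVP//B3LYP-D3(BJ)/def2-SVP in the gas phase came out 9.9 kcal/mol too low. On the forming bond, the blind forecast of 2.05 Å for C9-O3 at the transition state came out 0.27 Å too long. On the breaking bond, the forecast of 1.50 Å for C9-O8 came out 0.20 Å too short. On the place of the saddle point along the path, the blind forecast that the transition state would be early does not hold: this is a central transition state.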